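Look at the step as drawn, class: `[C@H]1(OC(=O)C)[C@@H]2[C@@H]([C@H]([C:3](=[CH2:9])C=O)[C@@]([C@H]1OC(=O)C2=C)(C)[C@H]1OC1)OC(C(C)(O)C)=O.[C:2](F)(F)F>>[C:3](C=O)([CH2:9][C:2](F)(F)F)[C@@H]1[C@]([C@@H]2CO2)(C)[C@@H]2[C@H]([C@H]([C@@H]1OC(C(O)(C)C)=O)C(C(O2)=O)=C)OC(C)=O`. What sits on the reacting atoms? C9 is a methylene carbon, carrying two hydrogens and its double bond to C3. C3 carries a formyl group and is also joined to a carbon of the ring system. C2 is the carbon of the trifluoromethyl radical, with three fluorines on it. The substrate holds a second alkene methylene on a ring, and the drawing leaves that one untouched.

What happens here is an attack of a carbon radical on the methylene carbon of an alkene that bears a carbonyl group.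

Which bonds change? One new bond forms, C9-C2, and C3-C9 drops to a single bond. In the product, the radical centre is C3, and it keeps its formyl group. So you have a few questions to ask. How far apart are C9 and C2 in the transition structure? What has happened to the double bond there? And what is the barrier?

Take the geometry next. The optimised saddle point shows a C9-C2 separation of 2.56 Å at the saddle point, alongside a C3-C9 distance of 1.34 Å at the saddle point. For the double bond, compare a C3-C9 distance of 1.33 Å at the start of the path with C3-C9 of length 1.50 Å at the product end. The new bond measures a C9-C2 distance of 1.51 Å at the end of the path.

Now for the height: barriers start from the complex of the two partners, in gas-phase free energy (298 K, 1 atm, low modes after Grimme). The geometries and energies are those of OrbMol v2, a neural network potential. The calculation gives this addition a barrier of 2.1 kcal/mol. And where does the step finish? It comes out with a reaction energy of -42.6 kcal/mol, between the two end minima. The start is one located arrangement of the partners, in one conformer, which need not be the lowest. The potential imitates ωB97M-V/def2-TZVPD.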